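Which bonds does the step `[CH2:5]=[S+:2][O-:4].CO/[CH:3]=[CH:1]/C=O>>CO[C@@H:3]1[O:4][S:2][CH2:5][C@H:1]1C=O` make and change, and what stands at its reacting atoms?

As drawn, from left to right, this step is a 1,3-dipolar cycloaddition of a sulfine (a thiocarbonyl oxide) to an alkene.

C5-C1 and O4-C3 are the two bonds to be made, and no bond breaks. C5-S2 drops to a single bond, and C1-C3 drops to a single bond. Two molecules stand on the left. The sulfine has a methylene end, C5, double-bonded to S2; S2 carries a formal positive charge and is joined to O4, which carries a formal negative charge. The alkene has C1 and C3 as its double-bond carbons, with a formyl group on C1 and a methoxy group on C3, drawn trans, and one hydrogen on each of these carbons. One neutral molecule stands on the right: a five-membered ring of C3, O4, S2, C5 and C1. C3 now bears two oxygens, O4 and the methoxy oxygen. C1 and C3 are stereocentres, each with its configuration drawn.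

Reaction energies are differences between the separate, relaxed molecules of the two sides; the comparison is of electronic energies in the gas phase; the geometries come from B3LYP-D3(BJ)/def2-SVP and stay the same at both levels.

The reaction energy of this step is -35.4 kcal/mol at B3LYP/def2-SVP, -42.1 kcal/mol at B3LYP-D3(BJ)/def2-SVP, a shift of -6.7 kcal/mol.

For this class (512 counted steps), the same change of level shifts the reaction energy by -9.6 kcal/mol in the median, by -11.6 kcal/mol to -7.4 kcal/mol in eight of ten; this step is among those counted and lies over that span.

On a further step of the class, the reaction energy at B3LYP-D3(BJ)/def2-SVP is estimated as the one at B3LYP/def2-SVP less 9.6 kcal/mol, give or take 2.2 kcal/mol, that span's farthest reach from its median; it is the shift's spread that the margin measures: how near either level comes to the true value is another matter.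

Worked on this step, -35.4 kcal/mol less 9.6 kcal/mol makes -45.0 kcal/mol, against -42.1 kcal/mol at B3LYP-D3(BJ)/def2-SVP; the difference, 2.9 kcal/mol, is outside the margin. Oxidised sulfur needs a larger basis than def2-SVP. B3LYP-D3(BJ)/def2-SVP puts this step's reaction energy too low: on the same geometries ωB97M-V/def2-TZVP gives -33.9 kcal/mol.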